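Student: In `COC(=O)C[S@:6](=[O:4])[S:7][CH3:2]>>COC(=O)C[S:6][OH:4].[S:7]=[CH2:2]`, which bonds have to be made and broken, and what is each molecule on the two sides?

Tutor: H2-O4 is the new bond; H2-C2 breaks, and S7-S6 breaks. As drawn, from left to right, this step is a syn elimination of a thiosulfinate over five centres, giving a thiocarbonyl compound and a sulfenic acid. In the reactant `COC(=O)C[S@:6](=[O:4])[S:7][CH3:2]`, S6 carries O4 by a double bond, S7 by a single bond, and a methylene group bearing the methyl ester. S6 is a stereocentre as drawn. S7 bears C2, a methyl carbon, and H2 is one of the three hydrogens on C2. Two molecules stand on the product side. The sulfenic acid `COC(=O)C[S:6][OH:4]` has S6 between the ester-bearing methylene group and O4, and O4 now carries the former H2. S6-O4 drops to a single bond. The thiocarbonyl compound `[CH2:2]=[S:7]` consists of S7 and C2, with two hydrogens on C2. C2-S7 rises to a double bond.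

A reaction energy is the difference between the separate, relaxed molecules of the two sides; the comparison is of electronic energies in the gas phase; one set of geometries, optimised at B3LYP-D3(BJ)/def2-SVP, serves both levels. The reaction energy of this step is 11.8 kcal/mol at B3LYP/def2-SVP, 18.4 kcal/mol at B3LYP-D3(BJ)/def2-SVP, a shift of +6.6 kcal/mol. In this class, with 96 steps counted, the shift has a median of +7.7 kcal/mol, eight of ten from +6.2 kcal/mol to +8.9 kcal/mol; this step is among those counted and lies inside that span. For a further step of this class, add 7.7 kcal/mol to its reaction energy at B3LYP/def2-SVP to estimate the one at B3LYP-D3(BJ)/def2-SVP, with a margin of 1.5 kcal/mol, that span's farthest reach from its median; the margin tells how well the one level can stand in for the other in this class, not how accurate either is. This step by the rule: 11.8 kcal/mol plus 7.7 kcal/mol comes to 19.5 kcal/mol; the calculation at B3LYP-D3(BJ)/def2-SVP has 18.4 kcal/mol, a gap of 1.1 kcal/mol, inside the margin; without the median shift the two values lie 6.6 kcal/mol apart.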